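`CN(C)[C@H]1C[C@H:9]2[CH:6]=[N:5][C@:7]1(C)[N:4]=[N:1]2`

Two bonds have to break, C7-N4 and N1-C9, and no atoms that are apart in the reactant end up newly bonded. The rest is a reshuffling of bond order among the remaining atoms: C7-N5 rises to a double bond, C9-C6 rises to a double bond, C6-N5 drops to a single bond, and N4-N1 rises to a triple bond. The reactant `CN(C)[C@H]1C[C@H:9]2[CH:6]=[N:5][C@:7]1(C)[N:4]=[N:1]2` is bicyclic. Its six-membered ring runs through C7, N5, C6, C9, a methylene carbon and the carbon that bears the dimethylamino group. C7 and C9 are the bridgeheads, and N4 and N1 span them as a bridge with a double bond between its two nitrogens. Three two-atom links thus join C7 and C9: N5 with C6, N4 with N1, and the pair of saturated carbons. C7 also carries a methyl group. The carbon with the dimethylamino group stands next to C7, and the methylene carbon stands next to C9. Cutting C7-N4 and N1-C9 releases the bridge as dinitrogen, `N#N`, and leaves the six-membered ring as `C[C:7]1=[N:5][CH:6]=[CH:9]C[C@@H]1N(C)C`, with its double bonds at C7-N5 and C9-C6.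

Three questions stand open. Where along the path does the transition state lie? How high is the barrier? Do C7-N4 and N1-C9 change together or one after the other?

In what follows, energies are given in electronic energy at B3LYP-D3(BJ)/def2-SVP in the gas phase, unless something else is named, and a barrier is counted from the minimum at the reactant end of the path, and charges are IAO charges and bond orders are Wiberg bond orders in the IAO basis. Along the path, the places to watch are the two ends of the nitrogen bridge, where the breaking bonds sit. 24% into the stretch of the path in which the bonds change, the electronic energy at B3LYP-D3(BJ)/def2-SVP in the gas phase stands at 6.6 kcal/mol above the minimum at the reactant end of the path; C7-N4 is 1.79 Å long (bond order 0.60), N1-C9 is 1.83 Å long (0.59). The saddle point itself is the next place to ask about: the transition state comes at 26% of the stretch of the path in which the bonds change. Judged by how far the bond changes have come, the transition state is early, and N1-C9 and C7-N4 are about equally far along at the transition state. The height of this saddle point comes out as a barrier of 6.6 kcal/mol in electronic energy above the minimum at the reactant end of the path at B3LYP-D3(BJ)/def2-SVP in the gas phase. Beside it stands a barrier of 9.7 kcal/mol in electronic energy above the minimum at the reactant end of the path at ωB97M-V/def2-TZVP//B3LYP-D3(BJ)/def2-SVP in the gas phase.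

On the product side of the saddle point, the same two bonds are the ones to read again. 75% into the stretch of the path in which the bonds change, the electronic energy at B3LYP-D3(BJ)/def2-SVP in the gas phase stands at 14.2 kcal/mol below the minimum at the reactant end of the path; C7-N4 is 2.26 Å long (bond order 0.11), N1-C9 is 2.35 Å long (0.10). As for the shape of the whole profile, the path has a single stage. The last question concerns the two breaking bonds set against each other. In the calculation, along the path N1-C9 and C7-N4 change together. Bond by bond, N1-C9 reaches half of its change at 33% of the stretch of the path in which the bonds change, and C7-N4 reaches half of its change at 34% of that stretch.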